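`CC(=O)O[C@H]1C(C)(C)[C@@H:2]2[CH:5]=[CH:8][C@H:1]1[C:6](=O)[O:9]2`

Trust nothing yet, and start with the drawing. In the bicyclic lactone, C2 carries the ring oxygen O9 and stands next to the carbon with two methyl groups. C1 carries the carbonyl carbon C6 and stands next to the carbon with the acetate group. On the other side, C5 and C8 form the double bond that links C2 to C1. The reaction as drawn is `CC(=O)O[C@H]1C(C)(C)[C@@H:2]2[CH:5]=[CH:8][C@H:1]1[C:6](=O)[O:9]2>>O=[C:6]=[O:9].CC(=O)O[C@H]1C(C)(C)[CH:2]=[CH:5][CH:8]=[CH:1]1`. As drawn, from left to right, this step is a retro-Diels-Alder loss of carbon dioxide from the bicyclic adduct of a 2-pyrone and an alkene. The bonds that break are C1-C6 and C2-O9: C6 and O9 leave as carbon dioxide, and the ring that remains holds a diene running from C2 through C5 and C8 to C1.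

From these structures one would expect C2-O9 to change before C1-C6. The forecaster reasoned that the ester carbon-oxygen bond was the weaker partner. Allylic character developing at C2 should ease its stretching. The acetate group next to C1 should disfavour positive character at C1, and C1-C6 would follow as the carbon dioxide fragment straightens. The forecaster pictured a single saddle and expected one stage. It reasoned that a mildly exothermic reaction should place the transition state near the middle of the path. The forecaster thought that the two methyl groups and the conjugation developing in the diene should lower the barrier somewhat. Each of these expectations still has to face the calculation.

Barriers are counted from the minimum at the reactant end of the path; unless something else is named they are given in electronic energy, in the gas phase, at B3LYP-D3(BJ)/def2-SVP. For the bonds, the bond orders are of Wiberg's kind, in the IAO basis and the charges are IAO charges.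

How firm are C1-C6 and C2-O9 near the start of the stretch? At 2% of the stretch of the path in which the bonds change the electronic energy at B3LYP-D3(BJ)/def2-SVP in the gas phase is 9.2 kcal/mol above the minimum at the reactant end of the path, with C1-C6 at 1.53 Å (bond order 0.91), C2-O9 at 1.63 Å (0.82).

Where does the transition state lie? The transition state comes at 51% of the stretch of the path in which the bonds change. On its place along the path, the blind forecast that the transition state would be central holds: judged by how far the bond changes have come, the transition state is central.

How high is that saddle? The calculation gives a barrier in electronic energy above the minimum at the reactant end of the path at B3LYP-D3(BJ)/def2-SVP in the gas phase that comes to 31.7 kcal/mol. Beside it stands a barrier in electronic energy above the minimum at the reactant end of the path at ωB97M-V/def2-TZVP//B3LYP-D3(BJ)/def2-SVP in the gas phase that comes to 38.7 kcal/mol. The blind forecast of 32.0 kcal/mol for the barrier in electronic energy above the minimum at the reactant end of the path at B3LYP-D3(BJ)/def2-SVP in the gas phase was 0.3 kcal/mol too high, which counts as a hit.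

Do C1-C6 and C2-O9 let go in one movement, or one after the other? The blind forecast that C2-O9 would change before C1-C6 along the path holds: along the path C1-C6 lags behind C2-O9. The computed profile of each bond supplies the evidence: C2-O9 reaches half of its change at 39% of the stretch of the path in which the bonds change, and C1-C6 reaches half of its change at 59% of that stretch.

Is there any intermediate hiding between the two changes? The blind forecast that the path would run in one stage holds: the path runs in one stage.

What remains of C1-C6 and C2-O9 past the transition state? At 77% of the stretch of the path in which the bonds change the electronic energy at B3LYP-D3(BJ)/def2-SVP in the gas phase is 22.7 kcal/mol above the minimum at the reactant end of the path, with C1-C6 at 2.12 Å (bond order 0.22), C2-O9 at 2.35 Å (0.07).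

The point at 77% of that stretch is not the path's end: its energy stands 33.2 kcal/mol above the minimum at the product end of the path. The step as a whole has a reaction energy in electronic energy between the minima at the two ends of the path at B3LYP-D3(BJ)/def2-SVP in the gas phase that comes to -10.5 kcal/mol.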